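Bonds to make and break in `CO[C:4]1=[C:3](C(C)(C)C)[CH2:6][C:8](=O)[O:9][CH2:1]1>>CO[C:4]([C:3](C(C)(C)C)=[CH2:6])=[CH2:1].O=[C:8]=[O:9]`: C6-C8 and C1-O9 break, C6-C3, C4-C1 and O9-C8 each rise to a double bond, and C3-C4 drops to a single bond. No two atoms that start apart end up joined, so the making here is all double bonds. The reactant is a cyclic ester, a six-membered ring of five carbons and one oxygen, with one carbon-carbon double bond in the ring and one carbonyl group on it. C8 is the carbonyl carbon, and its ring neighbours are O9 and the methylene C6. The other methylene, C1, stands between O9 and C4. C3 and C4 are the alkene carbons: C3 bears a tert-butyl group and is bonded to C6, while C4 bears a methoxy group. The ring opens into two molecules: carbon dioxide, from C8, O9 and the carbonyl oxygen, and an open-chain diene with methylene ends at C1 and C6. Of this reaction's class 36 reactions are computed by us and summarised on a card (the numbers of one class's reactions, counted together); each is, as drawn, a retro-hetero-Diels-Alder loss of carbon dioxide from a 3,6-dihydro-2-pyranone to a diene; they all start from a 3,6-dihydro-2-pyranone with groups at positions 4 and 5. A barrier counts from the minimum at the reactant end of the path; all energies are electronic, at ωB97M-V/def2-TZVP//B3LYP-D3(BJ)/def2-SVP in the gas phase. The card's barriers: median 44.0 kcal/mol; eight in ten from 35.6 kcal/mol to 48.6 kcal/mol. The card's test on itself: each member is left out in turn and given the median of the others; the mean absolute error is 3.0 kcal/mol, and 58% of the estimates lie within two kcal/mol. Without this reaction in the count the card's median, its estimate, is 44.0 kcal/mol. This reaction's calculated barrier is 42.4 kcal/mol. The range of eight in ten of the card's barriers has this one inside it. Estimate and calculation lie 1.6 kcal/mol apart, the estimate too high; on the mean the card errs by 3.0 kcal/mol, so this miss is the smaller. At the saddle point, eight of ten of the card's reactions show C6-C8 at 1.69 Å to 1.80 Å; estimate 1.72 Å, calculation 1.70 Å; eight of ten of the card's reactions show C1-O9 at 2.17 Å to 2.26 Å; estimate 2.21 Å, calculation 2.18 Å.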